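`COC(=O)[C:4]1=[CH:6][C@H:3]2C[C@@H](OC)[C@@H:5]1[O:8][C:9]2=O`

Bonds to make and break, by label: C3-C9 and C5-O8 in `COC(=O)[C:4]1=[CH:6][C@H:3]2C[C@@H](OC)[C@@H:5]1[O:8][C:9]2=O>>COC(=O)[C:4]1=[CH:5][C@H](OC)C[CH:3]=[CH:6]1.O=[C:9]=[O:8]`.

The step drawn here, read from left to right, is a retro-Diels-Alder loss of carbon dioxide from the bicyclic adduct of a 2-pyrone and an alkene.

Left side first, for my own reference: one molecule, a bicycle. Its carbocycle has six members, and a lactone bridge spans that ring. C9 is the carbonyl carbon of the bridge, and O8 is the bridge oxygen between C9 and C5. C3 and C5 are the two bridgeheads. Each is a stereocentre with one hydrogen on it. C6-C4 is the double bond of the left-hand ring, and C4 carries the methyl ester group. The methoxy group stands on the ring carbon beside C5, and the ring methylene stands beside C3.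

Right side: two molecules. One is carbon dioxide, built around C9 with O8 as one of its oxygens. The other is a carbocyclic diene with the methyl ester group on C4, one of the inner diene carbons.

Bond by bond: C3-C9 breaks and C5-O8 breaks. No sigma bond forms between atoms that were apart on the left. O8-C9 rises to a double bond. C3-C6 rises to a double bond, and C4-C5 rises to a double bond. C6-C4 drops to a single bond. C3 and C5 each end up as an alkene carbon with its one hydrogen, and neither is a stereocentre on the right.

The geometries, the harmonic frequencies and the energies all come from one level, B3LYP-D3(BJ)/def2-SVP in the gas phase; throughout this class one molecule becomes two; each reaction energy is the difference between the separate, relaxed molecules of the two sides: what the product side has, less what the reactant side has.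

A correction of -4.0 kcal/mol leads from this step's reaction energy of 0.3 kcal/mol in electronic energy to -3.7 kcal/mol with zero-point energy.

The correction is a change in zero-point energy, the energy that every vibration keeps even at absolute zero: where one molecule splits, some of its vibrations turn into translation and rotation of the two parts, which takes from the product side's zero-point energy.

For the 8,144 computed steps of whatever class in which one molecule becomes two, the largest with 24 non-hydrogen atoms, -3.8 kcal/mol is the median correction, and from -5.0 kcal/mol to -2.4 kcal/mol lie four in five; for a step whose class is not counted, that gives: electronic reaction energy less 3.8 kcal/mol, margin 1.4 kcal/mol.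

For the 384 steps counted in this class alone the correction has a median of -3.6 kcal/mol and spans -3.8 kcal/mol to -3.1 kcal/mol in four cases of five; this step lies under that range.

On a further step of the class the estimate of the reaction energy with zero-point energy is its electronic reaction energy less 3.6 kcal/mol, give or take 0.5 kcal/mol (how far that range reaches from its median); such a margin covers the correction alone and says nothing of how accurate either reaction energy is.

For this step the coarser estimate is -3.5 kcal/mol, the computed value -3.7 kcal/mol: 0.2 kcal/mol away, inside the coarser rule's margin of 1.4 kcal/mol.

Worked with the class's median, 0.3 kcal/mol less 3.6 kcal/mol comes to -3.3 kcal/mol, 0.4 kcal/mol from the computed -3.7 kcal/mol, inside the class's margin of 0.5 kcal/mol; on this step the rule by the count of molecules is the closer of the two; a step beyond the end of the class's range that lies nearer the median can still lie inside the class's margin, which is that range's longer side.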